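What could the forecaster see? The structures, the bonds that change, the level and the medium. It saw no number of the calculation. I take the same seat and begin with the drawing: `[NH:9]=[NH:6].C/[N:8]=[CH:7]/C1OCCO1>>C[NH:8][CH2:7]C1OCCO1.[N:9]#[N:6]`.

The step drawn here, read from left to right, is a transfer of two hydrogens from cis-diimide to an imine.

Partner A is `[NH:9]=[NH:6]`, which bears H9, H6, N6 and N9, and partner B is `C/[N:8]=[CH:7]/C1OCCO1`, which bears C7 and N8.

I read the drawing slowly and commit to each line of it. Partner A has N9 and N6 joined by a double bond, and each nitrogen holds one hydrogen. H9 sits on N9. H6 sits on N6. Partner B has a double bond between C7 and N8. A methyl group sits on N8. C7 carries one hydrogen and a ring with two oxygens.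

Now the bookkeeping. H9 must leave N9 and end on C7. H6 must leave N6 and end on N8. So two bonds form and two break. C7-N8 drops to a single bond. N9-N6 rises to a triple bond, and N9 and N6 end as dinitrogen. That much is certain from the drawing alone.

What did the forecaster make of it? The forecaster reasoned that two strong bonds to hydrogen would be partly broken at once. It expected that to cost energy. The forecaster argued that the pull toward dinitrogen would hold the barrier down. It thought the polar match with the imine should help too. From that balance it guessed one figure for the barrier. The forecaster expected N6-H6 to be stretched at the transition state. It expected H6-N8 to be still long there, and it guessed a length for each. The forecaster judged the transition state central.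

Now I turn to the calculation. What follows is electronic energy at ωB97M-V/def2-TZVP on geometries from B3LYP-D3(BJ)/def2-SVP in the gas phase wherever nothing else is named, with each barrier counted from the separated molecules.

I start with the two ends of the step. Between them stands a reaction energy of -76.7 kcal/mol in electronic energy between the separate, relaxed molecules of the two sides at ωB97M-V/def2-TZVP//B3LYP-D3(BJ)/def2-SVP in the gas phase.

Next, the top of the path. The transition state carries a single imaginary frequency of 452i cm-1. Which bonds stretch in that mode? H6-N8 makes up 43% of the stretching of the four forming and breaking bonds in the imaginary mode, and H9-C7 makes up 36% of the stretching of the four forming and breaking bonds in the imaginary mode. N6-H6 makes up 12% of the stretching of the four forming and breaking bonds in the imaginary mode, and H9-N9 makes up 9% of the stretching of the four forming and breaking bonds in the imaginary mode.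

How high is this point? The calculation gives a 2.3 kcal/mol barrier in electronic energy above the separated molecules at ωB97M-V/def2-TZVP//B3LYP-D3(BJ)/def2-SVP in the gas phase. The blind forecast of 21.0 kcal/mol for the barrier in electronic energy above the separated molecules at ωB97M-V/def2-TZVP//B3LYP-D3(BJ)/def2-SVP in the gas phase was 18.7 kcal/mol too high.

What goes into the climb? I look at what each partner pays to reach the geometry of the transition state. The electronic distortion energy of partner A at B3LYP-D3(BJ)/def2-SVP in the gas phase, 6.9 kcal/mol, is larger than that of partner B, 5.0 kcal/mol. Next comes an electronic interaction energy of -20.3 kcal/mol between the two distorted partners at the transition state at B3LYP-D3(BJ)/def2-SVP in the gas phase. Which orbital pair lies closer? The gap from the HOMO of partner B to the LUMO of partner A at B3LYP-D3(BJ)/def2-SVP, 5.2 eV, is smaller than the gap from the HOMO of partner A to the LUMO of partner B at B3LYP-D3(BJ)/def2-SVP, 6.1 eV.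

Now the geometry. I follow H6 across. At the start I have N6-H6 at 1.05 Å at the reactant end of the path. Then I move to the transition state and find N6-H6 at 1.14 Å at the transition state. The forecast of 1.20 Å for N6-H6 was 0.06 Å too long, which counts as a hit.

Now the bond that H6 is heading for. The path ends with H6-N8 at 1.02 Å at the product end of the path. Back at the transition state stands H6-N8 at 1.51 Å at the transition state. The forecast of 1.35 Å for H6-N8 was 0.16 Å too short.

H9 is next. The optimised structure has H9-N9 at 1.13 Å and H9-C7 at 1.72 Å. H9-N9 at the transition state, 1.13 Å, and N6-H6, 1.14 Å, are about the same.

One question is left, and lengths alone will not do for it. Bond orders are Wiberg bond orders in the IAO basis and charges are IAO charges, at B3LYP-D3(BJ)/def2-SVP.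

How far has each bond come? The bond order of H9-C7 at the transition state, 0.17, is smaller than that of H6-N8, 0.25. The bond order of N6-H6 at the transition state, 0.66, is smaller than that of H9-N9, 0.73. The heavy atoms carry an N9-N6 bond order of 2.18 at the transition state and a C7-N8 bond order of 1.60. Charge moves as well: partner A has given up 0.09 e of charge at the transition state, and partner B has taken up 0.09 e of charge at the transition state.

I put the bond orders on a common scale, one hydrogen at a time. H6-N8 stands at 24% of its change in bond order at the transition state, and N6-H6 stands at 24% of its change in bond order. N6-H6 and H6-N8 are about equally far along at the transition state. H9-C7 stands at 19% of its change in bond order at the transition state, and H9-N9 stands at 16% of its change in bond order. At the transition state, H6-N8 and H9-C7 are about equally far along. The four forming and breaking bonds have made 21% of their change in bond order on average at the transition state, with a synchronicity of 0.89 at the transition state. The blind forecast that the transition state would be central does not hold: this is an early transition state.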